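The step as drawn is `C[Si](C)(C)[C:10]1=[CH:4][CH2:5][CH:7]=[CH:1][CH2:9]1>>C[Si](C)(C)[c:10]1[cH:4][cH:5][cH:7][cH:1][cH:9]1.[H][H]`, and the one substituent on the ring of the reactant is a trimethylsilyl group on C10, the ring carbon bonded to the reacting carbon C9. As drawn, from left to right, this step is a loss of dihydrogen from a cyclohexa-1,4-diene to an arene. The reactant `C[Si](C)(C)[C:10]1=[CH:4][CH2:5][CH:7]=[CH:1][CH2:9]1` has a six-membered carbon ring whose atoms run C10, C4, C5, C7, C1, C9 and back to C10. Two double bonds are drawn in this ring, C4-C10 and C1-C7. The two methylene carbons C5 and C9 separate these double bonds and stand three bonds apart in either direction around the ring. C5 carries H5 and a second hydrogen, and its ring neighbours C4 and C7 each bear one hydrogen. C9 carries H9 and a second hydrogen; its ring neighbours are C1, with one hydrogen, and C10, with the silyl group and no hydrogen. The two reacting carbons therefore differ in their surroundings: C9 is bonded directly to the silyl-bearing carbon, while C5 lies two bonds from it. In the step, H5-C5 breaks and C9-H9 breaks, and H5-H9 forms, giving dihydrogen, `[H][H]`. The bond from silicon to C10 and the three methyl groups on silicon take no part in these changes. Within the ring, C5-C4, C5-C7, C10-C9 and C9-C1 gain double-bond character, while C4-C10 and C1-C7, drawn double in the reactant, become ring bonds of the arene. What is new in the product `C[Si](C)(C)[c:10]1[cH:4][cH:5][cH:7][cH:1][cH:9]1` is this arene ring, in which C5 and C9 each bear one hydrogen. Geometries from B3LYP-D3(BJ)/def2-SVP; on them electronic energies in the gas phase, barriers from the reactant at its lowest located minimum. This step's barrier reads 48.7 kcal/mol at M06-2X/def2-TZVP and 48.0 kcal/mol at ωB97M-V/def2-TZVP, a move by -0.7 kcal/mol. Its class, 73 steps computed alike, has a median of -0.7 kcal/mol for that change, with eight of ten from -0.9 kcal/mol to -0.4 kcal/mol: this step lies inside that span. What to allow for on a next step of this class computed alike: 0.3 kcal/mol around the barrier at M06-2X/def2-TZVP with the class's median added, as in eight of ten or more of these steps. Tried on this step: 48.0 kcal/mol expected, 48.0 kcal/mol found at ωB97M-V/def2-TZVP: off by 0.0 kcal/mol, inside the allowance.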